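`CCN(Cc1c([c:3]c(Nc2n(c3c(n2)cccc3)Cc2ccc(cc2)C#N)cc1)OC[CH:2]=[CH2:8])CC`

C8-C3 and C8-C2 are the bonds to examine in `CCN(Cc1c([c:3]c(Nc2n(c3c(n2)cccc3)Cc2ccc(cc2)C#N)cc1)OC[CH:2]=[CH2:8])CC>>CCN(Cc1c2[c:3]([CH2:8][CH:2]CO2)c(cc1)Nc1n(Cc2ccc(C#N)cc2)c2ccccc2n1)CC`. C8-C3 forms, joining C3, the radical carbon of the benzene ring, to C8, the terminal methylene carbon of the allyl group. No bond breaks in the drawing. C8-C2 drops to a single bond, and on the right the radical sits on C2. The step is an attack of an aryl radical on an allyl group that closes a six-membered ring.

What stands beside the reacting atoms? C3 lies between the ring carbon bearing the ether oxygen and the ring carbon bearing the amine nitrogen. C2 is tied through a methylene group to that oxygen. C8 carries only hydrogens. What these neighbours do to the step is an open question, and the drawing cannot answer it.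

A sceptic asks for distances. What does the double bond look like on the left? The calculation describes it with a C8-C2 separation of 1.32 Å at the path's reactant end. How close must C8 come to C3, and how much has C8-C2 stretched at the transition state? The computed geometry has C8-C3 of length 2.31 Å in the transition state, beside C8-C2 of length 1.35 Å at the transition state. On the right, the new ring has a C8-C3 length of 1.51 Å in the path's last minimum, with C8-C2 of length 1.48 Å at the product end.

Only now can energy be asked about. For the figures that follow, the scale is gas-phase electronic energy, from the path's first minimum. Geometries and energies were taken from OrbMol v2, a neural network potential.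

How high is the climb to that saddle point? The step faces a barrier of 7.4 kcal/mol. And where does the step finish? The calculation arrives at a reaction energy that comes to -39.0 kcal/mol between the minima at either end. A single starting conformer underlies the barrier. The potential was built to copy ωB97M-V with def2-TZVPD.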